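`COC[C-:2]([CH:5]=[CH2:6])[N+:1]#[C:7]C>>COC[C:2]1=[CH:5][CH2:6][C:7](C)=[N:1]1`

`CO[C-:2]([CH:5]=[CH2:6])[N+:1]#[C:7]C>>CO[C:2]1=[CH:5][CH2:6][C:7](C)=[N:1]1`

The two reactions shown share their class: either one, taken from left to right as drawn, is a 1,5-electrocyclisation of a C-vinyl nitrile ylide.

The methoxymethyl member and the methoxy member share their reacting skeleton. On the left-hand side of each stands an open chain: C2 carries the formal negative charge and a vinyl group made of C5 and C6, while N1, joined to C2, carries the formal positive charge and a triple bond to C7, which bears a methyl group. On the right-hand side of each stands a neutral five-membered ring of N1, C2, C5, C6 and C7. The new bond is C7-C6, and it closes the ring. C2-C5 rises to a double bond, C5-C6 drops to a single bond, and C7-N1, triple on the left, is double on the right. No bond is gone outright. The one changed group sits on C2, an atom whose bonds change, on both sides: the methoxymethyl member has a methoxymethyl group there, joined through its carbon, and the methoxy member has a methoxy group, joined through its oxygen.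

A reaction energy is, for both members, the difference between the reactant and the product, each at its lowest located minimum, left-hand side subtracted from right-hand side; which member has the lower, that is the more negative, reaction energy is said only for differences above 1.0 kcal/mol; the structures of reactants and products were optimised once, at B3LYP-D3(BJ)/def2-SVP, and their harmonic frequencies come from that level too; the level B3LYP-D3(BJ)/def2-SVP and the gas phase are common to the four reaction energies; each free energy is that of ideal gases at 1 atm and 298.15 K.

In electronic energy the methoxymethyl member shows a reaction energy of -41.2 kcal/mol, the methoxy member one of -45.8 kcal/mol: a difference of 4.6 kcal/mol, and the methoxy member lies lower.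

The methoxymethyl member has a reaction energy of -38.6 kcal/mol in free energy, the methoxy member one of -41.8 kcal/mol: the methoxy member is lower in reaction energy by 3.2 kcal/mol.

The methoxy member's reaction energy less the methoxymethyl member's equals the energy of an exchange on paper, in which the methoxy member's reaction runs forwards and the methoxymethyl member's backwards.

On going from electronic energy to free energy the reaction energy of the methoxymethyl member shifts by +2.6 kcal/mol, the one of the methoxy member by +4.0 kcal/mol: the difference goes from -4.6 kcal/mol to -3.2 kcal/mol, a change of 1.4 kcal/mol.

Within the class (112 counted pairs from 98 reactions), the median sizes are 3.9 kcal/mol for the shift of a reaction energy and 0.6 kcal/mol for the change of a difference; in eight pairs out of ten the change stays at 1.1 kcal/mol or less; of 81 pairs with a lower member in electronic energy, that member is still the lower in free energy in 78, the other one in none, and the call is too close in 3; this pair is part of that count.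

If a further pair from the class is to be judged, the difference in electronic energy is kept as the estimate in free energy, with 1.1 kcal/mol either way covering eight cases out of ten; the lower member stays the lower in 78 of 81 pairs that can be ranked; single reaction energies are shifted at least twice as much, 3.9 kcal/mol against 0.6 kcal/mol in the median; what is measured is the change of the kind of energy, not the error of the harmonic treatment.

This pair: a change of 1.4 kcal/mol in the difference, outside the 1.1 kcal/mol that covers eight pairs in ten; the methoxy member stays the lower member, in electronic energy and in free energy.

How often such an estimate holds was counted on some computed cases of the class; for further cases it may hold less often.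

B3LYP-D3(BJ)/def2-SVP puts the electronic reaction energies too high: on the same geometries ωB97M-V/def2-TZVP gives -51.5 kcal/mol for the methoxymethyl member and -54.4 kcal/mol for the methoxy member.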